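Two bonds are at stake in `CC(=O)/[CH:6]=[CH:5]/[CH2:1][N:7]=[N+:4]=[N-:2]>>CC(=O)[C@@H:6]([CH:5]=[CH2:1])[N:2]=[N+:4]=[N-:7]`: N2-C6 forms and N7-C1 breaks. As drawn, from left to right, this step is a [3,3]-sigmatropic shift of an allylic azide (Winstein rearrangement). In the reactant, C1 carries the chain of three nitrogens through N7, and C6 carries the acetyl group. In the product, C6 carries both the acetyl group and the same chain, now attached through N2, while C1 has become the methylene end of a vinyl group. Along the carbon chain, C1-C5 rises to a double bond and C5-C6 drops to a single bond. The three nitrogens stay linked in the same sequence, N7, N4, N2, and the chain changes the end by which it is attached. The transition state between the two structures has the s-cis shape: the oxygen of the carbonyl group on C6 lies on the same side of its bond to C6 as the double bond C5-C6.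

How high does this saddle point lie? How many different numbers can stand for that height, and where does the step end relative to its start? Each barrier below belongs to this one saddle point; what varies from one to the next is the kind of energy.

A convention comes first: what follows is electronic energy at ωB97M-V/def2-TZVP on geometries from B3LYP-D3(BJ)/def2-SVP in the gas phase wherever nothing else is named, with each barrier counted from the reactant at its lowest located minimum. On that footing, the step has a 28.5 kcal/mol barrier in electronic energy above the reactant at its lowest located minimum at ωB97M-V/def2-TZVP//B3LYP-D3(BJ)/def2-SVP in the gas phase.

The first term to enter is zero-point energy. Zero-point energy is the vibrational energy that a molecule retains in its lowest vibrational state. With this term included, the step has a 27.4 kcal/mol barrier in electronic energy with zero-point energy above the reactant at its lowest located minimum at ωB97M-V/def2-TZVP//B3LYP-D3(BJ)/def2-SVP in the gas phase. For the shift itself, going from electronic energy to electronic energy with zero-point energy at B3LYP-D3(BJ)/def2-SVP in the gas phase lowers the barrier, counted from the reactant at its lowest located minimum, by 1.1 kcal/mol.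

Enthalpy is the next kind of energy. Here the step has a 27.0 kcal/mol barrier in enthalpy above the reactant at its lowest located minimum at ωB97M-V/def2-TZVP//B3LYP-D3(BJ)/def2-SVP in the gas phase. For the corresponding shift, going from electronic energy to enthalpy at B3LYP-D3(BJ)/def2-SVP in the gas phase lowers the barrier, counted from the reactant at its lowest located minimum, by 1.5 kcal/mol.

Free energy comes next, in its harmonic form. In this form the step has a 28.9 kcal/mol barrier in free energy (harmonic, 1 atm) above the reactant at its lowest located minimum at ωB97M-V/def2-TZVP//B3LYP-D3(BJ)/def2-SVP in the gas phase. For the corresponding shift, going from electronic energy to free energy (harmonic, 1 atm) at B3LYP-D3(BJ)/def2-SVP in the gas phase moves the barrier, counted from the reactant at its lowest located minimum, by 0.4 kcal/mol, which counts as about the same.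

The treatment of the low modes is the next setting. With that treatment replaced, the step has a 28.4 kcal/mol barrier in free energy (low modes after Grimme, 1 atm) above the reactant at its lowest located minimum at ωB97M-V/def2-TZVP//B3LYP-D3(BJ)/def2-SVP in the gas phase.

The standard state is the last setting. The harmonic treatment at the other standard state gives a 28.9 kcal/mol barrier in free energy (harmonic, 1 M) above the reactant at its lowest located minimum at ωB97M-V/def2-TZVP//B3LYP-D3(BJ)/def2-SVP in the gas phase. The low-mode treatment at that standard state gives a 28.4 kcal/mol barrier in free energy (low modes after Grimme, 1 M) above the reactant at its lowest located minimum at ωB97M-V/def2-TZVP//B3LYP-D3(BJ)/def2-SVP in the gas phase.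

What remains is where the step leads. The path has a reaction energy in electronic energy between the minima at the two ends of the path at B3LYP-D3(BJ)/def2-SVP in the gas phase that comes to 4.1 kcal/mol. The step has a reaction energy in electronic energy between the minima at the two ends of the path at ωB97M-V/def2-TZVP//B3LYP-D3(BJ)/def2-SVP in the gas phase that comes to 2.9 kcal/mol.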